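Bonds to make, by label, off the drawn step `C1CC1[N+:1](=[CH2:6])[O-:8].CO[C:4]#[CH:3]>>CO[C:4]1=[CH:3][CH2:6][N:1](C2CC2)[O:8]1`: C6-C3 and O8-C4.

The step drawn here, read from left to right, is a 1,3-dipolar cycloaddition of a nitrone to an alkyne.

Left side, nitrone partner. N1 carries three groups: a double bond to C6, a single bond to O8, and a cyclopropyl group attached through one carbon of its three-membered ring. N1 has the formal plus charge and O8 the formal minus charge. C6 is a methylene end with two hydrogens. The cyclopropyl group is drawn unchanged on the right side of the arrow.

Alkyne partner. C3 and C4 share the triple bond. C3 is the terminal carbon and carries one hydrogen. C4 carries a methoxy group, attached through its oxygen, and that group is also drawn unchanged on the right.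

Now the pairing, as drawn. The methylene carbon C6 connects to the hydrogen-bearing carbon C3, and the oxygen O8 connects to the methoxy-bearing carbon C4. C6-C3 forms and O8-C4 forms: two bonds form, and none breaks. C6-N1 drops to a single bond. C3-C4 drops from a triple to a double bond. O8 and N1 stay joined, by a bond drawn single on both sides of the arrow.

What is new on the right is a five-membered ring running N1, O8, C4, C3, C6, with both formal charges gone. C4 now bears the methoxy group, O8 and the double bond to C3; C3 bears its hydrogen and C6; C6 bears two hydrogens between C3 and N1; N1 bears the cyclopropyl group.

B3LYP-D3(BJ)/def2-SVP for energies, geometries and harmonic frequencies alike, ideal gases at 298.15 K and 1 atm each; in this class two molecules meet at the saddle point, and barriers count from the separated molecules.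

The Gibbs free energy of activation is the electronic barrier plus the changes in zero-point energy and thermal enthalpy, plus the entropy term, which is minus the temperature times the change in entropy.

This reaction's barrier: 6.4 kcal/mol in electronic energy, 19.6 kcal/mol in free energy; the correction is +13.2 kcal/mol.

By itself the entropy term is +12.6 kcal/mol: two molecules that moved freely are one unit at the saddle point, and that motion is now vibration.

In the 201 reactions counted for this class the median correction is +13.1 kcal/mol, four in five from +12.0 kcal/mol to +14.2 kcal/mol; here it lies inside that range.

A margin of 1.1 kcal/mol around the electronic barrier plus 13.1 kcal/mol took in at least four in five of these reactions: keep it for a further reaction.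

Here: 19.5 kcal/mol by the sum, 19.6 kcal/mol by the calculation: 0.1 kcal/mol apart, inside the margin.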